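`C[C:4]1=[C:1](c2ccc(C(F)(F)F)cc2)[CH2:3][S:8](=O)(=O)[CH2:5]1`

A para-trifluoromethylphenyl group on C1 and a methyl group on C4 are the substituents at the carbon-carbon double bond of the reactant in `C[C:4]1=[C:1](c2ccc(C(F)(F)F)cc2)[CH2:3][S:8](=O)(=O)[CH2:5]1>>C[C:4]([C:1](c1ccc(C(F)(F)F)cc1)=[CH2:3])=[CH2:5].O=[S:8]=O`. The step drawn here, read from left to right, is a cheletropic loss of sulfur dioxide from a 3-sulfolene to a diene.

The reactant, `C[C:4]1=[C:1](c2ccc(C(F)(F)F)cc2)[CH2:3][S:8](=O)(=O)[CH2:5]1`, contains a five-membered ring built from C1, C3, S8, C5 and C4. C1 and C4 are joined by the double bond, and each carries one substituent and no hydrogen. C3 and C5 are methylene carbons: C3 is bonded to C1 and to S8, and C5 is bonded to C4 and to S8. S8 is the sulfur of a sulfonyl group. It carries two oxygen atoms, each doubly bonded as drawn, and its two further bonds go to C3 and C5. The trifluoromethyl group stands on the aryl ring at the position para to C1. Neither the aryl ring nor the methyl group has a bond among those that change.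

Two bonds break: C3-S8 and C5-S8. S8 with its two oxygen atoms becomes sulfur dioxide, `O=S=O`. Three carbon-carbon bonds change their order. C3-C1 rises to a double bond, C4-C5 rises to a double bond, and C1-C4 drops to a single bond. The organic product, `[CH2:5]=[C:4](C)[C:1](=[CH2:3])c1ccc(C(F)(F)F)cc1`, is open-chain, and its new double bonds end in the methylene carbons C3 and C5, each bearing two hydrogens, with the aryl group on C1 and the methyl group on C4.

Both barriers count from the reactant at its lowest located minimum, at B3LYP-D3(BJ)/def2-SVP in the gas phase, with geometries and harmonic frequencies of that level; in this class one molecule passes through the saddle point. Added here is the change in zero-point energy, the energy that a molecule's vibrations keep even at absolute zero. A correction of -2.0 kcal/mol leads from 20.3 kcal/mol in electronic energy to 18.3 kcal/mol with zero-point energy. 488 reactions counted for the class: a median correction of -2.0 kcal/mol, four in five between -2.2 kcal/mol and -1.7 kcal/mol. Taking 2.0 kcal/mol off the electronic barrier of each of these reactions gave the one with zero-point energy to within 0.3 kcal/mol in at least four cases in five: the margin to keep. For this reaction the median correction gives 18.3 kcal/mol, the computed barrier 18.3 kcal/mol: a gap of 0.0 kcal/mol, inside the margin. This step's electronic barrier is better taken from ωB97M-V/def2-TZVP, which on the same geometries gives 35.0 kcal/mol.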